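How far does the barrier for this step differ from one level of theory to the next?

In `N#CC[N:9]=[N+:1]=[N-:8].C[Si](C)(C)CC[C:4]#[CH:3]>>C[Si](C)(C)CC[c:4]1[n:8][n:1][n:9](CC#N)[cH:3]1` two bonds have to be made, N9-C3 and N8-C4, and no bond is drawn as breaking. Let us read the atoms off the structures. In `N#CC[N:9]=[N+:1]=[N-:8]` N8 is the terminal nitrogen of the azide, N1 is the one in the middle, and N9 is the nitrogen attached to the methylene group that carries the cyano group. In `C[Si](C)(C)CC[C:4]#[CH:3]` C3 is the terminal alkyne carbon with its hydrogen, and C4 is the alkyne carbon bonded to the two-carbon chain that ends in the trimethylsilyl group. The product `C[Si](C)(C)CC[c:4]1[cH:3][n:9](CC#N)[n:1][n:8]1` has a five-membered ring of N9, N1, N8, C4 and C3, with the cyano-bearing methylene group on N9 and the silicon chain on C4. As drawn, from left to right, this step is a 1,3-dipolar cycloaddition of an azide to an alkyne.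

Your question needs one set of structures to start from. The saddle point and the minima on both sides were optimised at B3LYP-D3(BJ)/def2-SVP in gas phase, and every other level here is a single point on those geometries. Three things are open. How high is the barrier at the optimisation level? What does each other level give for that same saddle point? And by how much does each one differ from the optimisation level?

For what comes now, energies are given in electronic energy at B3LYP-D3(BJ)/def2-SVP in the gas phase and a barrier is counted from the separated molecules, unless something else is named. The reference point for everything below is a barrier that comes to 12.3 kcal/mol in electronic energy above the separated molecules at B3LYP-D3(BJ)/def2-SVP in the gas phase. Two single points keep this functional and change the basis set. One of them yields a barrier that comes to 11.3 kcal/mol in electronic energy above the separated molecules at B3LYP-D3(BJ)/6-31G(d)//B3LYP-D3(BJ)/def2-SVP in the gas phase. The other gives a barrier that comes to 16.2 kcal/mol in electronic energy above the separated molecules at B3LYP-D3(BJ)/def2-TZVP//B3LYP-D3(BJ)/def2-SVP in the gas phase. Two further single points change the functional, and both share the basis set of that last value. The first of these yields a barrier that comes to 21.5 kcal/mol in electronic energy above the separated molecules at M06-2X/def2-TZVP//B3LYP-D3(BJ)/def2-SVP in the gas phase. The second brings a barrier that comes to 20.7 kcal/mol in electronic energy above the separated molecules at ωB97X-D/def2-TZVP//B3LYP-D3(BJ)/def2-SVP in the gas phase.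

Now the two ends of the path, the separate reactants and the product. The reference point here is a reaction energy of -76.2 kcal/mol in electronic energy between the separate, relaxed molecules of the two sides at B3LYP-D3(BJ)/def2-SVP in the gas phase. Of the two single points with the same functional, one has a reaction energy of -77.0 kcal/mol in electronic energy between the separate, relaxed molecules of the two sides at B3LYP-D3(BJ)/6-31G(d)//B3LYP-D3(BJ)/def2-SVP in the gas phase. The other has a reaction energy of -67.3 kcal/mol in electronic energy between the separate, relaxed molecules of the two sides at B3LYP-D3(BJ)/def2-TZVP//B3LYP-D3(BJ)/def2-SVP in the gas phase. The two further functionals bring a reaction energy of -71.1 kcal/mol in electronic energy between the separate, relaxed molecules of the two sides at M06-2X/def2-TZVP//B3LYP-D3(BJ)/def2-SVP in the gas phase. and a reaction energy of -73.9 kcal/mol in electronic energy between the separate, relaxed molecules of the two sides at ωB97X-D/def2-TZVP//B3LYP-D3(BJ)/def2-SVP in the gas phase.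

Back to the barrier, and to the size of each shift, in the same order. Beginning with the basis sets, going from B3LYP-D3(BJ)/def2-SVP to B3LYP-D3(BJ)/6-31G(d)//B3LYP-D3(BJ)/def2-SVP, in electronic energy in the gas phase, moves the barrier, counted from the separated molecules, by 1.0 kcal/mol: the two values count as about the same. The second basis set is next: going from B3LYP-D3(BJ)/def2-SVP to B3LYP-D3(BJ)/def2-TZVP//B3LYP-D3(BJ)/def2-SVP, in electronic energy in the gas phase, raises the barrier, counted from the separated molecules, by 3.9 kcal/mol. Turning to the other functionals, going from B3LYP-D3(BJ)/def2-SVP to M06-2X/def2-TZVP//B3LYP-D3(BJ)/def2-SVP, in electronic energy in the gas phase, raises the barrier, counted from the separated molecules, by 9.2 kcal/mol. Finally, going from B3LYP-D3(BJ)/def2-SVP to ωB97X-D/def2-TZVP//B3LYP-D3(BJ)/def2-SVP, in electronic energy in the gas phase, raises the barrier, counted from the separated molecules, by 8.4 kcal/mol.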